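The forecaster could see the structures and the bonds marked for change, and it could see no number of the calculation. The step as drawn is `C[C:1](C)=[S+:6][O-:5].C[C:2]#[C:3]C(F)(F)F>>C[C:1]1(C)[S:6][O:5][C:3](C(F)(F)F)=[C:2]1C`. The step drawn here, read from left to right, is a 1,3-dipolar cycloaddition of a sulfine (a thiocarbonyl oxide) to an alkyne. Partner A is `C[C:1](C)=[S+:6][O-:5]`, which bears C1, O5 and S6, and partner B is `C[C:2]#[C:3]C(F)(F)F`, which bears C2 and C3.

C1 carries two methyl groups, C2 carries one methyl group and C3 carries the trifluoromethyl group. C1-C2 and O5-C3 are the two new bonds, and they close a ring of five atoms with S6 in it. C1-S6 drops to a single bond, and C2-C3 goes from triple to double.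

How high should the barrier be, counted from the complex of the two partners? The forecaster thought that an alkyne would be a somewhat poorer partner than an alkene. It reasoned that the two methyl groups on C1 would cost something as C1 pyramidalized. It argued that the trifluoromethyl group should help, and that the good match of orbital coefficients should help as well. The forecaster inferred a single figure for the barrier from these points.

How long should the two forming bonds be at the transition state? The forecaster reasoned that the two methyl groups would raise the occupied orbital of the sulfine. It concluded, probably mistakenly, that C1 should be the nucleophilic end of partner A; in a sulfine that end is usually taken to be the oxygen. The forecaster assumed that the trifluoromethyl group would lower the empty orbital of the alkyne, and that the larger coefficient would fall on C2. It inferred that C1 should pair with C2 in the more advanced bond. The forecaster thought that the oxygen end would be less nucleophilic, following its probably mistaken premise about C1, and that C3 would be the less electrophilic alkyne carbon. It expected O5-C3 to lag on those grounds. The forecaster argued that the small size of oxygen should keep even a lagging bond from being very long. It expected a limited difference between the two bonds and a distance for each.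

Where should the transition state stand between reactants and product? The forecaster pictured bonds with substantial but incomplete development and a triple bond only partly bent. It concluded that the transition state should stand central.

Now the calculation, and the climb comes first. Barriers are counted from the complex of the two partners; unless something else is named they are given in electronic energy, in the gas phase, at ωB97M-V/def2-TZVP//B3LYP-D3(BJ)/def2-SVP. Keeping the structures of the saddle point and of the minima on both sides as B3LYP-D3(BJ)/def2-SVP gave them, the barrier in electronic energy above the complex of the two partners in the gas phase is 20.7 kcal/mol at B3LYP-D3(BJ)/def2-SVP, 23.3 kcal/mol at M06-2X/6-311+G(d,p), 22.3 kcal/mol at M06-2X/6-31G(d), 25.3 kcal/mol at ωB97X-D/6-311+G(d,p) and 27.7 kcal/mol at ωB97M-V/def2-TZVP. The blind forecast of 21.0 kcal/mol for the barrier in electronic energy above the complex of the two partners at ωB97M-V/def2-TZVP//B3LYP-D3(BJ)/def2-SVP in the gas phase was 6.7 kcal/mol too low.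

What does the rest of the path look like? The path has a single stage. Across it the calculation finds a reaction energy of -42.8 kcal/mol in electronic energy between the minima at the two ends of the path at ωB97M-V/def2-TZVP//B3LYP-D3(BJ)/def2-SVP in the gas phase.

How long are the forming bonds at the saddle point? The optimised structure has a C1-C2 distance of 2.35 Å at the transition state. The forecast of 2.25 Å for C1-C2 was 0.10 Å too short, which counts as a hit. For the oxygen end, the same structure has an O5-C3 distance of 2.03 Å. The forecast of 2.40 Å for O5-C3 was 0.37 Å too long. For comparison, the path ends with a C1-C2 distance of 1.53 Å at the product end of the path and an O5-C3 distance of 1.36 Å.

What do the orbitals of the separate partners offer? On the sulfine side the calculation places the HOMO of partner A at -6.4 eV at B3LYP-D3(BJ)/def2-SVP and the LUMO of partner A at -1.8 eV at B3LYP-D3(BJ)/def2-SVP. Across from them stand the HOMO of partner B at -8.2 eV at B3LYP-D3(BJ)/def2-SVP and the LUMO of partner B at 0.1 eV at B3LYP-D3(BJ)/def2-SVP. The gap from the HOMO of partner A to the LUMO of partner B at B3LYP-D3(BJ)/def2-SVP, 6.5 eV, and the gap from the HOMO of partner B to the LUMO of partner A at B3LYP-D3(BJ)/def2-SVP, 6.4 eV, are about the same.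

What happens to the charges on the way up? Charges are IAO charges and bond orders are Wiberg bond orders in the IAO basis, at B3LYP-D3(BJ)/def2-SVP. The path takes O5 with a charge of -0.79 e at the reactant end of the path to O5 with a charge of -0.67 e at the transition state. At the other terminus of the sulfine it takes C1 with a charge of -0.19 e at the reactant end of the path to C1 with a charge of -0.10 e at the transition state. On the alkyne, the computed path runs from C2 with a charge of 0.02 e at the reactant end of the path to C2 with a charge of -0.05 e at the transition state. Its neighbour goes from C3 with a charge of -0.11 e at the reactant end of the path to C3 with a charge of -0.04 e at the transition state.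

How far have the bonds come at the saddle point? The bond order of C1-C2 at the transition state, 0.30, and that of O5-C3, 0.33, are about the same. The three bonds already present in the partners show C1-S6 with a bond order of 1.32 at the transition state, C2-C3 with a bond order of 2.40 and S6-O5 with a bond order of 1.13. C1-C2 has made 30% of its change in bond order, and O5-C3 has made 31% of its change in bond order. The two forming bonds have made 31% of their change in bond order on average. The blind forecast that the transition state would be central does not hold: the transition state is early.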